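Notes for later: one saddle point, several levels. Start with the structures. In `Cl/[CH:4]=[CH:3]/[CH:5]=[CH2:8]` chlorine sits on C4, at one end of the four-carbon chain, and the other end, C8, is an unsubstituted methylene end. In `C[C:2](C=O)=[CH2:7]` C2 carries a methyl group and a formyl group, and its double-bond partner C7 is a methylene end.

The whole step as drawn: `Cl/[CH:4]=[CH:3]/[CH:5]=[CH2:8].C[C:2](C=O)=[CH2:7]>>C[C@:2]1(C=O)[C@H:4](Cl)[CH:3]=[CH:5][CH2:8][CH2:7]1`. The step drawn here, read from left to right, is a Diels-Alder reaction.

C8-C7 and C4-C2 are the two bonds that form, so the product has a six-membered ring in which C4, with its chlorine, is joined to C2, with its methyl and formyl groups. C5-C3 rises to a double bond, while C8-C5, C3-C4 and C7-C2 each drop to a single bond.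

The saddle point and the minima on both sides were optimised at B3LYP-D3(BJ)/def2-SVP; every other level here is a single point on those geometries. At the saddle point the reacting atoms form a ring of six atoms, and the shape is exo and s-cis, with formyl as the reference group.

What is open: how far does the barrier differ from one level to the next, and in which direction? How high is it at each level? What reaction energy comes with each?

Unless the sentence names something else, read every energy as electronic energy at B3LYP-D3(BJ)/def2-SVP in the gas phase and every barrier as measured from the separated molecules.

Shifts come ahead of the barriers themselves in these notes. Start with the level that keeps the functional and swaps the basis set: in electronic energy in the gas phase, the change from B3LYP-D3(BJ)/def2-SVP to B3LYP-D3(BJ)/6-31G(d)//B3LYP-D3(BJ)/def2-SVP moves the barrier, counted from the separated molecules, by 0.1 kcal/mol: the two values count as about the same. Next comes another functional on the original basis set: in electronic energy in the gas phase, the change from B3LYP-D3(BJ)/def2-SVP to PBE0-D3(BJ)/def2-SVP//B3LYP-D3(BJ)/def2-SVP lowers the barrier, counted from the separated molecules, by 1.6 kcal/mol. Now that same functional with a different basis set: in electronic energy in the gas phase, the change from B3LYP-D3(BJ)/def2-SVP to PBE0-D3(BJ)/def2-TZVP//B3LYP-D3(BJ)/def2-SVP raises the barrier, counted from the separated molecules, by 1.8 kcal/mol. The remaining level has its own functional: in electronic energy in the gas phase, the change from B3LYP-D3(BJ)/def2-SVP to ωB97X-D/def2-SVP//B3LYP-D3(BJ)/def2-SVP raises the barrier, counted from the separated molecules, by 4.5 kcal/mol.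

Now the barriers, with the level of the geometry at the head of the list and the others in the same order. On the geometries optimised at B3LYP-D3(BJ)/def2-SVP, the saddle point's and those of the minima on both sides, the barrier in electronic energy above the separated molecules in the gas phase comes to 10.8 kcal/mol at B3LYP-D3(BJ)/def2-SVP, 10.9 kcal/mol at B3LYP-D3(BJ)/6-31G(d), 9.2 kcal/mol at PBE0-D3(BJ)/def2-SVP, 12.6 kcal/mol at PBE0-D3(BJ)/def2-TZVP and 15.3 kcal/mol at ωB97X-D/def2-SVP.

Now the energy between the two sides of the arrow, in that order again. At the head stands a reaction energy of -42.2 kcal/mol between the separate, relaxed molecules of the two sides, in electronic energy at B3LYP-D3(BJ)/def2-SVP in the gas phase. Behind it comes a reaction energy of -41.7 kcal/mol between the separate, relaxed molecules of the two sides, in electronic energy at B3LYP-D3(BJ)/6-31G(d)//B3LYP-D3(BJ)/def2-SVP in the gas phase. The next single point gives a reaction energy of -51.8 kcal/mol between the separate, relaxed molecules of the two sides, in electronic energy at PBE0-D3(BJ)/def2-SVP//B3LYP-D3(BJ)/def2-SVP in the gas phase. Its partner with the other basis set gives a reaction energy of -44.5 kcal/mol between the separate, relaxed molecules of the two sides, in electronic energy at PBE0-D3(BJ)/def2-TZVP//B3LYP-D3(BJ)/def2-SVP in the gas phase. The remaining level closes the list with a reaction energy of -49.1 kcal/mol between the separate, relaxed molecules of the two sides, in electronic energy at ωB97X-D/def2-SVP//B3LYP-D3(BJ)/def2-SVP in the gas phase.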